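Which bonds change in `C[C:9]#[CH:4].COC(=O)C[S:8][OH:6]>>COC(=O)C[S@@:8]([C:9](C)=[CH2:4])=[O:6]`, and what barrier does the calculation give for this step? C9-S8 and C4-H6 have to be made, and O6-H6 has to be broken. The step drawn here, read from left to right, is a syn addition of a sulfenic acid to an alkyne over five centres, giving the vinyl sulfoxide. The alkyne is propyne: C4 is the end carbon and bears one hydrogen, C9 is the inner carbon and bears the methyl group, and a triple bond joins the two. In the sulfenic acid, S8 has two single bonds, one to O6 and one to a methylene carbon. That methylene carbon carries the methyl ester group, and O6 bears H6. In the product, C4-C9 is a double bond. C4 is a terminal methylene carbon that bears the former H6 and its original hydrogen, and C9 bears the methyl group and S8. S8 bears C9, the methylene carbon of the ester side chain and a doubly bonded O6, and it is drawn as a stereocentre with one defined configuration. Barriers from the separated molecules, in electronic energy, in the gas phase, on geometries optimised at B3LYP-D3(BJ)/def2-SVP. This step's barrier reads 16.5 kcal/mol at B3LYP/def2-SVP and 8.8 kcal/mol at B3LYP-D3(BJ)/def2-SVP, a move by -7.7 kcal/mol. The median move among 338 steps of its class computed alike is -6.4 kcal/mol; between -9.1 kcal/mol and -5.1 kcal/mol fall eight of ten moves: this step lies inside that span. Take what B3LYP/def2-SVP gives for the barrier of a next step computed alike, add the class's median, and the result estimates the B3LYP-D3(BJ)/def2-SVP barrier within an allowance of 2.7 kcal/mol: among the steps counted the allowance covered eight of ten or more. Left as it stands, this step's 16.5 kcal/mol at B3LYP/def2-SVP lies 7.7 kcal/mol from its barrier at B3LYP-D3(BJ)/def2-SVP; with the median added the sum reads 10.1 kcal/mol and misses by 1.3 kcal/mol: within the allowance. The 338 steps counted include this step.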